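Let us put the step on the board and read it slowly: `C=CC[N:3]=[N+:9]=[N-:6].C/[CH:2]=[CH:7]\OC(F)(F)F>>C=CC[N:3]1[N:9]=[N:6][C@@H:7](OC(F)(F)F)[C@H:2]1C`. The forecaster pictured one transition state with both new bonds partly made. The step drawn here, read from left to right, is a 1,3-dipolar cycloaddition of an azide to an alkene. Partner A is `C=CC[N:3]=[N+:9]=[N-:6]`, which bears N3, N6 and N9, and partner B is `C/[CH:2]=[CH:7]\OC(F)(F)F`, which bears C2 and C7.

Let us read the drawing before anything else. N3 carries the allyl group, C2 carries a methyl group, and C7 carries the trifluoromethoxy group. N3-C2 and N6-C7 form, and a five-membered ring closes. In the drawing, N3-N9 and C2-C7 each drop to a single bond.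

Now let us follow the forecaster's line of thought. The forecaster reasoned that the three fluorines would pull the oxygen lone pair away, so that the oxygen should donate only weakly into the alkene. The forecaster judged that this orientation, with N6 going to the oxygen-bearing carbon, would be the less favorable one. The forecaster expected these features and the substituents on both alkene carbons to push the barrier up.

On the lengths, the forecaster reasoned that weak polarization would keep the two forming bonds close to each other. The forecaster thought N6 the less encumbered and more electrophilic end, so N6-C7 should be slightly the shorter bond. N3-C2 should stay a little longer between the substituted nitrogen and the methyl-bearing carbon. The forecaster argued that the forming bonds would still be long while the pi bonds would be only partly broken, so the transition state should be central.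

We turn now to the calculation. Along the path the bonds change in one stage. Let us take N3-C2 to begin with. The optimised structure has N3-C2 at 2.14 Å at the transition state, and the forecast of 2.25 Å for N3-C2 is 0.11 Å longer than the calculated value and counts as a hit. The other forming bond comes out with N6-C7 at 2.13 Å; the forecast of 2.15 Å for N6-C7 is 0.02 Å longer than the calculated value and counts as a hit. For scale, we write beside them the closed ring, with N3-C2 at 1.46 Å at the product end of the path and N6-C7 at 1.47 Å.

Lengths alone give us no measure of progress, so we need a second scale: the charges are IAO charges and the bond orders are of Wiberg's kind, in the IAO basis, at B3LYP-D3(BJ)/def2-SVP. On that scale we read an N3-C2 bond order of 0.33 at the transition state and an N6-C7 bond order of 0.36. The bonds that the partners bring along show an N3-N9 bond order of 1.43, a C2-C7 bond order of 1.49 and an N9-N6 bond order of 2.07. N3-C2 has covered 34% of the way to its product bond order, and N6-C7 has covered 36% of the way to its product bond order. On average the two forming bonds stand at 35% of their change in bond order. Beside that we note a synchronicity of 0.97 at the transition state. Where does this leave the transition state on the path? The blind forecast that the transition state would be central does not hold: the transition state is early.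

Next we come to the energies, and we fix the convention on the board: here the level is PBE0-D3(BJ)/def2-TZVP//B3LYP-D3(BJ)/def2-SVP in the gas phase, energies are told in electronic energy and a barrier is measured from the separated molecules, save where something else is named. On the frontier orbitals, the gap from the HOMO of partner B to the LUMO of partner A at B3LYP-D3(BJ)/def2-SVP, 6.3 eV, is smaller than the gap from the HOMO of partner A to the LUMO of partner B at B3LYP-D3(BJ)/def2-SVP, 7.3 eV. Looking at the charge between the partners, partner A has taken up 0.06 e of charge at the transition state, and partner B has given up 0.06 e of charge at the transition state.

What does it cost to bring the partners into shape? The electronic distortion energy of partner A at B3LYP-D3(BJ)/def2-SVP in the gas phase, 22.8 kcal/mol, is larger than that of partner B, 9.8 kcal/mol. Against that cost stands an electronic interaction energy of -17.2 kcal/mol between the two distorted partners at the transition state at B3LYP-D3(BJ)/def2-SVP in the gas phase. Across the whole step we write down a -31.1 kcal/mol reaction energy at PBE0-D3(BJ)/def2-TZVP//B3LYP-D3(BJ)/def2-SVP in the gas phase, in electronic energy, between the separate, relaxed molecules of the two sides.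

That leaves the climb itself, and we put two figures on the board. The calculation opens with a 15.3 kcal/mol barrier at B3LYP-D3(BJ)/def2-SVP in the gas phase, in electronic energy, above the separated molecules. The reference figure for this discussion is a 19.7 kcal/mol barrier at PBE0-D3(BJ)/def2-TZVP//B3LYP-D3(BJ)/def2-SVP in the gas phase, in electronic energy, above the separated molecules. The blind forecast of 23.0 kcal/mol for the barrier in electronic energy above the separated molecules at PBE0-D3(BJ)/def2-TZVP//B3LYP-D3(BJ)/def2-SVP in the gas phase lies 3.3 kcal/mol over the calculated value.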